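I start with what is drawn. The dipole is `[CH2:6]=[N+:8]=[N-:2]`: a methylene carbon C6, a central nitrogen N8 with a formal positive charge, a terminal nitrogen N2 with a formal negative charge. The alkene is `[CH2:4]=[CH:3]N(C)C`. Its C3 carries the dimethylamino group, and C4 is an unsubstituted methylene end. Two bonds form: C6-C4 forms and N2-C3 forms. The reacting atoms make a ring of five atoms at the transition state. The product `CN(C)[C@@H:3]1[CH2:4][CH2:6][N:8]=[N:2]1` keeps the dimethylamino group on C3, next to N2.

Now the height of the climb, from the structures alone. The forecaster reasoned that this dipole is a nucleophilic one that should favour electron-poor partners. The amino-substituted alkene would then be a poor electronic partner. The forecaster thought that the alkene must also give up the conjugation with its nitrogen lone pair, which should add to the cost. For the reaction energy, the forecaster argued that two pi bonds would be traded for two sigma bonds. It reasoned that the lost conjugation should trim the release of energy only slightly.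

I fix the convention: barriers are counted from the separated molecules; unless something else is named they are given in electronic energy, in the gas phase, at ωB97M-V/def2-TZVP//B3LYP-D3(BJ)/def2-SVP. For this saddle point I get a barrier of 20.5 kcal/mol in electronic energy above the separated molecules at ωB97M-V/def2-TZVP//B3LYP-D3(BJ)/def2-SVP in the gas phase. On the barrier, the blind forecast of 17.0 kcal/mol for the barrier in electronic energy above the separated molecules at ωB97M-V/def2-TZVP//B3LYP-D3(BJ)/def2-SVP in the gas phase was 3.5 kcal/mol too low. The two sides of the reaction are linked by a reaction energy in electronic energy between the separate, relaxed molecules of the two sides at ωB97M-V/def2-TZVP//B3LYP-D3(BJ)/def2-SVP in the gas phase that comes to -35.5 kcal/mol. The blind forecast of -36.0 kcal/mol for the reaction energy in electronic energy between the separate, relaxed molecules of the two sides at ωB97M-V/def2-TZVP//B3LYP-D3(BJ)/def2-SVP in the gas phase was 0.5 kcal/mol too low, which counts as a hit.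

From where do I count? The two partners form a complex, and that gives a second starting point. With it the same saddle point shows a barrier of 23.8 kcal/mol in electronic energy above the complex of the two partners at ωB97M-V/def2-TZVP//B3LYP-D3(BJ)/def2-SVP in the gas phase.

Next I keep the geometries and change the level. Side by side, on the geometries optimised at B3LYP-D3(BJ)/def2-SVP, the saddle point's and those of the minima on both sides, the barrier in electronic energy above the separated molecules in the gas phase comes to 15.6 kcal/mol at B3LYP-D3(BJ)/def2-SVP, 17.7 kcal/mol at B3LYP-D3(BJ)/def2-TZVP, 19.3 kcal/mol at M06-2X/6-311+G(d,p), 17.0 kcal/mol at PBE0-D3(BJ)/def2-TZVP and 20.5 kcal/mol at ωB97M-V/def2-TZVP.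

The medium comes at the end. In the polar case, going from the gas phase to the SMD (solvation model based on density) continuum model of acetonitrile at B3LYP-D3(BJ)/def2-SVP, in electronic energy, moves the barrier, counted from the separated molecules, by 0.1 kcal/mol, which counts as about the same. For the other solvent, going from the gas phase to the SMD (solvation model based on density) continuum model of toluene at B3LYP-D3(BJ)/def2-SVP, in electronic energy, moves the barrier, counted from the separated molecules, by 0.3 kcal/mol, which counts as about the same.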